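`c1(snc(C)n1)NS(c1cc(Cl)c(cc1F)[O:1][c:7]1[c:4]([cH:10]c(Cl)cc1)-[c:6]1[c:2]([NH2:3])n[nH][cH:5]1)(=O)=O`

This molecule is a chain of aromatic rings. A methyl-bearing thiadiazole connects through a sulfonamide nitrogen to a benzene ring carrying fluorine and chlorine, that ring connects through the ether oxygen O1 to a chlorinated benzene, and this last benzene connects by a direct bond to a pyrazole ring.

`c1(snc(C)n1)NS(c1cc(Cl)c(cc1F)[O:1][c:7]1[c:4]([cH:10]c(Cl)cc1)-[c:6]1[c:2]([NH2:3])n[nH][cH:5]1)(=O)=O`

The moving part is C4-C6, the bond between that benzene and the pyrazole. The motion is a rotation around the bond between two aromatic rings, by way of the flat form. Around C4-C6, C2 bears an amino group, C5 bears a hydrogen, C7 bears an ether oxygen and C10 bears a hydrogen. Going through the plane brings C7 past C5 and C10 past C2. Now a note on where the numbers further down come from. The neural network potential OrbMol v2 produced both energies and geometries.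

The forecaster had only the drawing and the motion to go on, and reasoned that each ring offered a substituted and an open position beside the moving bond. The passage at issue looked like the easier way through, as it paired each substituted position with an unsubstituted partner, keeping the big groups from meeting head on, and the wider exterior angles of the five-membered ring looked like further relief. O1 beside H5 even seemed mildly attractive to the forecaster. Still, some strain was thought to remain, with H10 pressing on the amino group, which had to tilt or pyramidalise, and O1 pushing against H5. Conjugation across C4-C6 in the flat form, with an electron-rich amino pyrazole, was taken to pay back part of that cost. The forecaster also credited the twisted minimum with an extra stabilisation lost on flattening, H3 leaning toward O1 or the face of the aryloxy ring. That pointed to a barrier above a bare biaryl of this kind yet far from locked, and a starting twist a little beyond the usual value, the ether and the amino group sitting on neighbouring faces.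

Now the calculation, energies first. Numbers mean gas-phase electronic energy, measured from the first minimum, where nothing else is named. The climb carries a barrier of 3.6 kcal/mol in electronic energy. The path began from one starting conformer. The guess of 5.0 kcal/mol for the barrier in electronic energy turned out 1.4 kcal/mol too high. Adding thermal terms gives a barrier of 4.9 kcal/mol in free energy at 298 K, low modes after Grimme. Counted from the start, the final form is 1.3 kcal/mol higher in electronic energy. The free energy of the step at 298 K comes to 1.4 kcal/mol. The finish then holds a return barrier of 2.3 kcal/mol in electronic energy. The potential approximates ωB97M-V/def2-TZVPD.

How far do the rings turn along the path? At the top the twist of one ring against the other comes to 5°; it is about 55° at the outset and about 45° at the finish. For the twist at the start the guess came to 50°, about 5° too narrow. The torsion angle C7-C4-C6-C2 measures 172° at the top.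

What happens to the bond itself and the angle beside it? C4-C6 stays at 1.47 Å throughout. The angle C7-C4-C6 goes from 122° at the outset to 124° at the top and to 124° at the finish.

Which atoms meet at the top? At the top, where C7 meets C5, O1···H5 is down to 2.38 Å. On the edge where C10 faces C2, the closest contact at the top is H10···H3 at 2.04 Å. The passage with C7 facing C2 was not computed.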